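What sits on the reacting atoms? In `C[C:4]([O:2][C@H:8](c1ccc(C#N)cc1)[CH:7]=[CH2:9])=[CH2:6]>>C[C:4](=[O:2])[CH2:6][CH2:9]/[CH:7]=[CH:8]\c1ccc(C#N)cc1`, C8 carries O2, the vinyl carbon C7 and a benzene ring with a cyano group opposite the point of attachment. O2 links C8 to C4, and C4 also bears a methyl group and the methylene end C6. C9 is the methylene end beyond C7.

Comparing the two sides, C6-C9 forms and O2-C8 breaks. C4-O2 rises to a double bond and C8-C7 rises to a double bond, while C6-C4 drops to a single bond and C7-C9 drops to a single bond. The step drawn here, read from left to right, is a Claisen-type [3,3]-sigmatropic rearrangement of an allyl vinyl or allyl aryl ether, sulfide or amine.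

What has to be known before any barrier is quoted? The level, to begin with. The saddle point and the minima on both sides were optimised at B3LYP-D3(BJ)/def2-SVP, and each other level named below is a single point on those geometries. At the saddle point, the reacting atoms form a ring of six atoms, a boat.

How high is the barrier, what is the reaction energy, and how far do these numbers differ from level to level? Here the level is B3LYP-D3(BJ)/def2-SVP in the gas phase, energies are told in electronic energy and a barrier is measured from the reactant at its lowest located minimum, save where something else is named. The calculation gives a barrier of 28.1 kcal/mol at B3LYP-D3(BJ)/def2-SVP in the gas phase, in electronic energy, above the reactant at its lowest located minimum. For the two ends of the path, it gives a -22.9 kcal/mol reaction energy at B3LYP-D3(BJ)/def2-SVP in the gas phase, in electronic energy, between the reactant and the product, each at its lowest located minimum.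

What happens when only the dispersion term is removed from the level's name? On those geometries the answer is a barrier of 30.7 kcal/mol at B3LYP/def2-SVP//B3LYP-D3(BJ)/def2-SVP in the gas phase, in electronic energy, above the reactant at its lowest located minimum. Its counterpart for the two ends is a -23.7 kcal/mol reaction energy at B3LYP/def2-SVP//B3LYP-D3(BJ)/def2-SVP in the gas phase, in electronic energy, between the reactant and the product, each at its lowest located minimum. With B3LYP-D3(BJ)/def2-SVP as the reference, B3LYP/def2-SVP//B3LYP-D3(BJ)/def2-SVP gives a barrier, counted from the reactant at its lowest located minimum, that is 2.6 kcal/mol higher, in electronic energy in the gas phase.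

And with a change of basis set alone? On the same geometries the answer is now a barrier of 26.3 kcal/mol at B3LYP-D3(BJ)/6-31G(d)//B3LYP-D3(BJ)/def2-SVP in the gas phase, in electronic energy, above the reactant at its lowest located minimum. The two ends then stand at a -23.6 kcal/mol reaction energy at B3LYP-D3(BJ)/6-31G(d)//B3LYP-D3(BJ)/def2-SVP in the gas phase, in electronic energy, between the reactant and the product, each at its lowest located minimum. With B3LYP-D3(BJ)/def2-SVP as the reference, B3LYP-D3(BJ)/6-31G(d)//B3LYP-D3(BJ)/def2-SVP gives a barrier, counted from the reactant at its lowest located minimum, that is 1.8 kcal/mol lower, in electronic energy in the gas phase.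

What remains to be checked is a level that differs in both functional and basis set. Computed on the same geometries, the answer is a barrier of 33.6 kcal/mol at ωB97X-D/6-311+G(d,p)//B3LYP-D3(BJ)/def2-SVP in the gas phase, in electronic energy, above the reactant at its lowest located minimum. For the two ends, the entry is a -24.2 kcal/mol reaction energy at ωB97X-D/6-311+G(d,p)//B3LYP-D3(BJ)/def2-SVP in the gas phase, in electronic energy, between the reactant and the product, each at its lowest located minimum. With B3LYP-D3(BJ)/def2-SVP as the reference, ωB97X-D/6-311+G(d,p)//B3LYP-D3(BJ)/def2-SVP gives a barrier, counted from the reactant at its lowest located minimum, that is 5.5 kcal/mol higher, in electronic energy in the gas phase.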